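How high is the barrier of the step `c1(-c2nnn(CC(N(c3[c:7]c(nn3C(C)C)C)C[CH:9]=[CH2:6])=O)n2)ccccc1>>N1(C(Cn2nnc(n2)-c2ccccc2)=O)C[CH:9][CH2:6][c:7]2c1n(C(C)C)nc2C`, and how long is the forming bond at its transition state?

The radical centre C7 is a carbon of the pyrazole ring. One neighbour of C7 bears a methyl group. The other neighbour bears the amide nitrogen, and the ring nitrogen next to that carbon carries an isopropyl group. The amide nitrogen holds an acyl group with a phenyltetrazole unit and an allyl group, whose inner alkene carbon is C9 and whose terminal methylene carbon is C6. As drawn, the step is a closure of a six-membered ring by an aryl radical on an allyl group. C6-C7 forms as the one new bond, and C6-C9 turns into a single bond, leaving the radical at C9 in the product.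

The forecaster reasoned that an aryl radical is very reactive and that turning a pi bond into a sigma bond releases much energy, so the intrinsic barrier should be small. It reasoned that the cost would come from the tether. The short link would have to bend for the far alkene end to reach the in-plane radical orbital. The forecaster concluded that the barrier should exceed that of an aryl radical addition with no tether. The forecaster expected an early transition state, so the forming C6-C7 bond should remain long.

The reactant has C6-C9 measuring 1.32 Å at the start of the path. The calculation shows C6-C7 measuring 2.35 Å in the transition structure, beside C6-C9 of length 1.35 Å at the transition state. The product has a C6-C7 distance of 1.50 Å at the path's end, beside C6-C9 at 1.50 Å at the end of the path. The blind guess of 2.32 Å for C6-C7 in the transition state ended up 0.03 Å too short.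

Now the energies: the measure is gas-phase electronic energy, from the reactant-side minimum. OrbMol v2 (a neural network potential) yielded the structures and energies. The step faces a 4.9 kcal/mol barrier. The blind forecast of 8.0 kcal/mol for the barrier ended up 3.1 kcal/mol too high. For the step as a whole, the computation finds a reaction energy that comes to -43.4 kcal/mol from start to end of the path. One starting conformer underlies the barrier. The potential imitates ωB97M-V with def2-TZVPD.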